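`COC(=O)C[S@:4](=[O:9])[S:8][CH3:3]`

The bonds to sort out are H3-O9, which has to form, and H3-C3 and S8-S4, which have to break, in this step: `COC(=O)C[S@:4](=[O:9])[S:8][CH3:3]>>COC(=O)C[S:4][OH:9].[S:8]=[CH2:3]`. The step drawn here, read from left to right, is a syn elimination of a thiosulfinate over five centres, giving a thiocarbonyl compound and a sulfenic acid. The left side is a single molecule, `COC(=O)C[S@:4](=[O:9])[S:8][CH3:3]`, a thiosulfinate in which the two sulfur atoms S4 and S8 are directly bonded. S4 is the sulfinyl sulfur, carrying O9 as drawn with a double bond and a defined configuration, and its other substituent is a methylene bearing a methyl ester. S8 carries the methyl carbon C3, and H3 is one of the three hydrogens on that carbon. The right side holds two separate molecules. One is the sulfenic acid `COC(=O)C[S:4][OH:9]`, with the former H3 on O9 as a hydroxyl hydrogen and the ester-bearing methylene still on S4. The other is thioformaldehyde, `[CH2:3]=[S:8]`, made of C3 and S8 with its two remaining hydrogens. S4-O9 drops to a single bond, and C3-S8 rises to a double bond. The five centres are C3, H3, O9, S4 and S8. In this class one molecule becomes two; everything here is at B3LYP-D3(BJ)/def2-SVP in the gas phase, the geometries and harmonic frequencies too; both reaction energies are taken between the separate, relaxed molecules of the two sides, the reactant side's energy being taken off the product side's; 298.15 K, every species an ideal gas at 1 atm. The correction of this step is -13.7 kcal/mol: its reaction energy is 18.4 kcal/mol in electronic energy and 4.7 kcal/mol in free energy. The entropy term alone comes to -11.6 kcal/mol: two molecules move and turn freely where one did, and what was vibration is now free motion; the remaining -2.1 kcal/mol of the correction comes from zero-point energy and thermal enthalpy. Over all 8,144 computed steps in which one molecule becomes two, whatever their class, none larger than 24 non-hydrogen atoms, -15.1 kcal/mol is the median correction, and from -17.1 kcal/mol to -13.3 kcal/mol lie four in five; a step of an unknown class can go by this: take 15.1 kcal/mol off its electronic reaction energy, give or take 2.0 kcal/mol. The margin is too narrow for some kinds of splitting, though, which take off about 18 kcal/mol. Narrowed to this class (83 counted steps) the median correction is -14.2 kcal/mol and four in five fall between -15.4 kcal/mol and -13.5 kcal/mol; this step lies inside that range. The finer rule puts the reaction energy in free energy of a further step of the class at its electronic reaction energy less 14.2 kcal/mol, margin 1.2 kcal/mol, that range's farthest reach from its median; neither margin says how accurate a reaction energy is at this level: each measures the spread of the correction. The coarser rule, worked on this step, gives 3.3 kcal/mol where the calculation has 4.7 kcal/mol: 1.4 kcal/mol apart, inside the coarser rule's margin of 2.0 kcal/mol. Worked with the class's median, 18.4 kcal/mol less 14.2 kcal/mol comes to 4.2 kcal/mol, 0.5 kcal/mol from the computed 4.7 kcal/mol, inside the class's margin of 1.2 kcal/mol; here the class's rule comes nearer.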